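`C[CH:1]=[N+:2]=[N-:9].CN(C)C(=O)[C:8]#[N:7]`

Which bonds have to be made and broken among C1, N2, N9, N7 and C8? The drawn reaction carries those labels: `C[CH:1]=[N+:2]=[N-:9].CN(C)C(=O)[C:8]#[N:7]>>CN(C)C(=O)[C:8]1=[N:7][N:9]=[N:2][C@@H:1]1C`.

The step drawn here, read from left to right, is a 1,3-dipolar cycloaddition of a diazo compound to a nitrile.

Two bonds form: C1-C8 and N9-N7. Nothing is broken outright. C1-N2 drops to a single bond and C8-N7 drops to a double bond. The link between N2 and N9 is drawn as a double bond on both sides of the arrow.

One molecule, `C[CH:1]=[N+:2]=[N-:9]`, is diazoethane, a chain of C1, N2 and N9. C1 carries one methyl group and one hydrogen, and it is double-bonded to N2. N2 bears the formal positive charge. N9 is the terminal nitrogen and bears the formal negative charge.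

The other molecule, `CN(C)C(=O)[C:8]#[N:7]`, is a nitrile. C8 is triply bonded to N7, a terminal nitrogen with no other substituent. C8 is also bonded to the carbonyl carbon of a dimethylamide group. The carbonyl group, the amide nitrogen and its two methyl groups take part in none of the bond changes, and neither does the methyl group on C1.

The two ends of the diazo chain pair up with the two ends of the cyano group: C1 with C8, and N9 with N7. At the transition state the reacting atoms form a ring of five atoms.

The drawn product carries no formal charges. The product, `C[C@H:1]1[N:2]=[N:9][N:7]=[C:8]1C(=O)N(C)C`, has a new five-membered ring made of two carbon atoms and three nitrogen atoms in a row. C1 is now a stereocentre bearing its methyl group and hydrogen, and C8 bears the dimethylamide group.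

Both barriers count from the separated molecules, at B3LYP-D3(BJ)/def2-SVP in the gas phase, with geometries and harmonic frequencies of that level; in this class two molecules meet at the saddle point.

Added here is the change in zero-point energy, the energy that a molecule's vibrations keep even at absolute zero.

In electronic energy 7.0 kcal/mol, with zero-point energy 8.6 kcal/mol: this reaction's correction comes to +1.6 kcal/mol.

In the 47 reactions counted for this class the median correction is +1.4 kcal/mol, four in five from +0.9 kcal/mol to +1.8 kcal/mol.

For a further reaction of the class: its electronic barrier plus 1.4 kcal/mol, margin 0.5 kcal/mol: enough in at least four of five counted reactions.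

This reaction's own sum, 8.4 kcal/mol, misses the computed 8.6 kcal/mol by 0.2 kcal/mol: inside the margin.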